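`C/[CH:2]=[N:1]\O.N/[N:5]=[CH:7]/N`

Notes to self on the four-atom ring N1, C2, N5, C7: at the saddle point these reacting atoms form a ring of four, and every bond that changes lies in it.

The partners are `C/[CH:2]=[N:1]\O` and `N/[N:5]=[CH:7]/N`. In the oxime, C2 carries the methyl group and N1 carries the hydroxyl group. In the other molecule, N5 carries an amino group and C7 carries an amino group as well. The product is `C[CH:2]1[N:1](O)[CH:7](N)[N:5]1N`. Reading the drawn structures: C2-N5 forms and N1-C7 forms. C2-N1 drops to a single bond, and C7-N5 drops to a single bond. Two double bonds are traded for two new single bonds, so a saturated ring with alternating carbon and nitrogen atoms closes, and the four substituents stay where they were.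

The geometries, saddle point and the minima on both sides, were optimised at B3LYP-D3(BJ)/def2-SVP. All other levels are single points on those geometries. Questions to keep open while reading on: how high is the barrier at the geometry's own level? What does each of the other levels make of it? Which way does each shift go, and by how much?

Convention, before any energy: barriers are counted from the separated molecules; unless something else is named they are given in electronic energy, in the gas phase, at B3LYP-D3(BJ)/def2-SVP.

Barriers, taking the levels by name, with the geometry's own level leading: on the geometries optimised at B3LYP-D3(BJ)/def2-SVP, the saddle point's and those of the minima on both sides, the barrier in electronic energy above the separated molecules in the gas phase comes to 47.8 kcal/mol at B3LYP-D3(BJ)/def2-SVP, 54.6 kcal/mol at B3LYP/def2-SVP, 50.5 kcal/mol at M06-2X/def2-TZVP and 48.9 kcal/mol at ωB97M-V/def2-TZVP.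

Now the shifts, in that order of levels. For the level without the dispersion term, set against B3LYP-D3(BJ)/def2-SVP, B3LYP/def2-SVP//B3LYP-D3(BJ)/def2-SVP raises the barrier, counted from the separated molecules, by 6.8 kcal/mol, both in electronic energy in the gas phase. Next level: set against B3LYP-D3(BJ)/def2-SVP, M06-2X/def2-TZVP//B3LYP-D3(BJ)/def2-SVP raises the barrier, counted from the separated molecules, by 2.7 kcal/mol, both in electronic energy in the gas phase. And the remaining one: set against B3LYP-D3(BJ)/def2-SVP, ωB97M-V/def2-TZVP//B3LYP-D3(BJ)/def2-SVP raises the barrier, counted from the separated molecules, by 1.1 kcal/mol, both in electronic energy in the gas phase.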